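What can be read off before any calculation? Take the ethyl member as drawn: `CC[CH2:9][C@@H:5](C=O)[O:4][C:6](SC)=[S:8]>>CC/[CH:9]=[CH:5]/C=O.CS[C:6](=[O:4])[SH:8]`. The methoxy member starts from `CO[CH2:9][C@H:5](C=O)[O:4][C:6](=[S:8])SC`. On C5 sit the aldehyde group and O4. O4 is bonded to C6, which carries the double-bonded sulfur S8 and a methylthio group. The one varied group stands on C9: ethyl in one member, methoxy in the other. C9 is the atom that gives up H9, and it is next to C5, the atom that gives up O4. As drawn, H9-S8 forms, H9-C9 breaks, C5-O4 breaks, C9-C5 and O4-C6 rise to double bonds, and C6-S8 drops to a single bond. None of this says how high the barrier is.

What should the group on C9 do? From the structures one would expect the hydrogen to leave with proton-like character. The forecaster reasoned that a methoxy group on C9 would pull electron density from that carbon and loosen the bond to H9. Its oxygen lone pair should also begin to conjugate with the forming double bond. An ethyl group was thought to do neither well. The forecaster expected the methoxy member to have the lower barrier by a moderate margin.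

What follows is electronic energy at ωB97M-V/def2-TZVP on geometries from B3LYP-D3(BJ)/def2-SVP in the gas phase, with each barrier counted from the reactant at its lowest located minimum, wherever nothing else is named. The blind forecast that the methoxy member would have the lower barrier does not hold: the barrier in electronic energy above the reactant at its lowest located minimum at ωB97M-V/def2-TZVP//B3LYP-D3(BJ)/def2-SVP in the gas phase for the methoxy member, 46.4 kcal/mol, is higher than that for the ethyl member, 42.9 kcal/mol. As for the size of the gap, the blind forecast of 2.0 kcal/mol for the gap by which the methoxy member would lie below the other, both barriers taken in electronic energy above the reactant at its lowest located minimum at ωB97M-V/def2-TZVP//B3LYP-D3(BJ)/def2-SVP in the gas phase, came out 5.5 kcal/mol too large. How large is the effect of the swap in the calculation? The barrier in electronic energy above the reactant at its lowest located minimum at ωB97M-V/def2-TZVP//B3LYP-D3(BJ)/def2-SVP in the gas phase of the ethyl member lies 3.5 kcal/mol below that of the methoxy member.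

What do the two saddle points look like? One convention comes with that question: bond orders are Wiberg bond orders in the IAO basis, at B3LYP-D3(BJ)/def2-SVP. The group stands on C9. The bond to ask about then is H9-C9. In the optimised structures, the two members are about the same in the H9-C9 distance, the mean share of their change in bond order that the three forming and breaking bonds have made and the synchronicity, all at the transition state. What of H9-S8, the bond that takes up the hydrogen? H9-S8 at the transition state of the ethyl member, 1.89 Å, is shorter than that bond at the transition state of the methoxy member, 1.93 Å. And C5-O4, one atom along from the group? C5-O4 at the transition state of the methoxy member, 2.01 Å, is shorter than that bond at the transition state of the ethyl member, 2.05 Å.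

Within each member, which bond has gone furthest? At the transition state of the ethyl member, C5-O4 is further along than H9-S8, and C5-O4 is further along than H9-C9 at the transition state of the ethyl member. At the transition state of the methoxy member, H9-S8 is less advanced than C5-O4, and at the transition state of the methoxy member, H9-C9 is less advanced than C5-O4.

Where does each step end? The reaction energy in electronic energy between the separate, relaxed molecules of the two sides at ωB97M-V/def2-TZVP//B3LYP-D3(BJ)/def2-SVP in the gas phase for the ethyl member, 6.4 kcal/mol, is higher than that for the methoxy member, -1.6 kcal/mol.

One check remains: does the ordering of the barriers depend on the functional used for the energy? The barrier in electronic energy above the reactant at its lowest located minimum at B3LYP-D3(BJ)/def2-SVP in the gas phase for the methoxy member, 38.5 kcal/mol, is higher than that for the ethyl member, 35.6 kcal/mol.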